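What could the forecaster see? Only the drawn structures, the bonds that change and what was asked. The reactant `C1O[CH2:3]C[C-:8]=[O+:1]1` is a six-membered ring in which C8 carries a formal negative charge and its neighbour O1 a formal positive one. C3 sits one methylene group away from C8, is bonded to the second ring oxygen and carries H3. The product `C1O[C@H:3]2C[C@H:8]2[O:1]1` has no formal charges, and in it a three-membered ring shares the C3-C8 edge with a five-membered ring that holds both oxygens. No energy, no length and no bond order of the calculation lay before the forecaster.

Which bonds must change? C3-H3 breaks, C8-H3 forms, and C3-C8 forms and closes the small ring. So H3 is bonded to C3 in the reactant and to C8 in the product. The three reacting atoms C3, H3 and C8 form a ring of three atoms at the saddle point.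

How did the forecaster arrive at a barrier? The forecaster pictured C8 as a carbene centre stabilised by the neighbouring oxygen O1, inserting into the bond between C3 and H3. It reasoned that the ether oxygen on C3 would make H3 hydridic and would make positive character at C3 tolerable, so that the hydrogen transfer should be assisted. The forecaster argued that the stabilisation by O1 should raise the barrier above that of an unstabilised carbene. It expected a strong drive all the same, since a charge-separated species would become a neutral one. From these opposing influences the forecaster expected a barrier in a middle range, under that of an ordinary closed-shell rearrangement.

How did it picture the transition state? The forecaster thought that the hydrogen transfer would set the geometry and that the energy release should make the saddle point look like the reactant. It expected the bond from C3 to H3 to be stretched only a little and the new bond from C8 to H3 to be still long. The forecaster concluded that the transition state would be early.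

The data set of Grambow, Pattanaik and Green gives the saddle point and the energies at ωB97X-D3/def2-TZVP: electronic energies with zero-point energy in the gas phase, each side as the set optimised it. Ours, at B3LYP-D3(BJ)/def2-SVP on the set's geometries, are the bond orders (Wiberg, IAO basis), the IAO charges and any energy named at that level. The set checked that the motion of the imaginary mode fits the bonds that change, and it reports no path followed down from the saddle point. In the set the step runs the other way round, from the side told here as the product; the barrier at the set's level is counted from the set's own energies of the saddle point and of the side told here as the reactant.

How long is the breaking bond? The optimised structures have C3-H3 at 1.09 Å in the reactant and C3-H3 at 1.30 Å at the transition state. On this length, the forecast of 1.30 Å for C3-H3 is exactly the calculated value and counts as a hit.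

Where is H3 with respect to C8? The saddle point shows C8-H3 at 1.39 Å, against C8-H3 at 1.08 Å in the product. The blind forecast of 1.45 Å for C8-H3 at the transition state is 0.06 Å longer than the calculated value and counts as a hit.

What of the bond that closes the small ring? In the calculation one finds C3-C8 at 1.89 Å, beside C3-C8 at 1.49 Å in the product.

How far have the three bonds changed in bond order? Taken one by one: C3-H3 stands at 50% of its change in bond order at the transition state, C8-H3 stands at 45% of its change in bond order, and C3-C8 stands at 43% of its change in bond order. Over all of them, the three forming and breaking bonds have made 46% of their change in bond order on average. As to the look of the saddle point: the blind forecast that the transition state would be early does not hold: the transition state is central.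

How do the two sides compare in energy? The computed energies give a reaction energy of -31.6 kcal/mol. The way back has a reverse barrier above the product that comes to 57.5 kcal/mol.

How high is the barrier? The step has a barrier above the reactant that comes to 25.9 kcal/mol. For this height, the blind forecast of 18.0 kcal/mol for the barrier lies 7.9 kcal/mol under the calculated value.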